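A: The forecaster thought of `C=[CH:7][CH2:4][C:6](=O)[O:2]N>>O=[C:6]=[CH2:4].C=[CH:7][O:2]N` as a four-center fragmentation.

B: Which atoms did it watch?

A: It pictured C7 letting go of C4 and picking up O2. It also pictured C6 letting go of O2 and building a second bond to C4.

B: How high did it expect the climb to be?

A: The forecaster reasoned that two sigma bonds would be traded for one sigma bond and one new pi bond. It expected the reaction as a whole to be clearly uphill in electronic energy. The forecaster judged a concerted four-center exchange to be orbitally disfavored. It reasoned that this would push the barrier above that of an ordinary six-center shift. It expected a barrier in the range of forbidden four-center fragmentations.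

B: And the geometry at the top of the climb?

A: The forecaster expected the breaking C4-C7 to be stretched beyond a normal single bond. It expected the forming C7-O2 to be partly made. It reasoned that making and breaking would proceed together in a cyclic array.

B: Where on the path should that structure lie?

A: An uphill reaction should put the transition state past the midpoint. The forecaster reasoned that the four-center constraint would keep both partial bonds moderate. It concluded that the position would be central.

B: Now the calculation. What kind of point does it locate?

A: The calculation locates a saddle point with a single imaginary frequency of 500i cm-1, and the path runs in one stage. At the transition state the reacting atoms form a ring of four atoms.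

B: Start with the new bond.

A: The path ends with a C7-O2 distance of 1.37 Å at the product end of the path, and the saddle point has a C7-O2 distance of 1.60 Å at the transition state. The forecast of 1.95 Å for C7-O2 is 0.35 Å longer than the calculated value.

B: And the carbon-carbon bond that breaks?

A: The reactant has a C4-C7 distance of 1.50 Å at the reactant end of the path, and the saddle point has a C4-C7 distance of 1.70 Å at the transition state. For this breaking bond, the forecast of 2.10 Å for C4-C7 is 0.40 Å longer than the calculated value.

B: That leaves C6-O2, the other bond that breaks.

A: It has a C6-O2 distance of 1.35 Å at the reactant end of the path and then a C6-O2 distance of 2.05 Å at the transition state. For what comes next, the charges are IAO charges and the bond orders are of Wiberg's kind, in the IAO basis, at B3LYP-D3(BJ)/def2-SVP.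

B: How far has each bond come at the saddle point?

A: The computed values are a C7-O2 bond order of 0.65 at the transition state, a C4-C7 bond order of 0.72 and a C6-O2 bond order of 0.25. The pair C4-C6 carries a C4-C6 bond order of 1.21. As progress, C7-O2 stands at 62% of its change in bond order, C4-C7 stands at 29% of its change in bond order, and C6-O2 stands at 78% of its change in bond order.

B: How do the two carbon-oxygen changes stand against the carbon-carbon one?

A: C7-O2 is further along than C4-C7 at the transition state, and at the transition state, C4-C7 is less advanced than C6-O2. Over all three, the three forming and breaking bonds have made 56% of their change in bond order on average at the transition state. As to the place of the saddle point on the path, the blind forecast that the transition state would be central holds: the saddle point is central.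

B: And the charges on the two atoms joined by the new bond?

A: C7 carries a charge of -0.12 e on C7 at the reactant end of the path and then a charge of 0.05 e on C7 at the transition state. O2 carries a charge of -0.25 e on O2 at the reactant end of the path and then a charge of -0.35 e on O2 at the transition state.

B: Now the energies. On what footing?

A: Energies are given in electronic energy at ωB97M-V/def2-TZVP//B3LYP-D3(BJ)/def2-SVP in the gas phase, unless something else is named, and a barrier is counted from the minimum at the reactant end of the path.

B: What does the whole step cost?

A: The path carries a reaction energy of 41.4 kcal/mol in electronic energy between the minima at the two ends of the path at ωB97M-V/def2-TZVP//B3LYP-D3(BJ)/def2-SVP in the gas phase.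

B: And the climb itself?

A: Keeping the structures of the saddle point and of the minima on both sides as B3LYP-D3(BJ)/def2-SVP gave them, the barrier in electronic energy above the minimum at the reactant end of the path in the gas phase is 93.9 kcal/mol at B3LYP-D3(BJ)/def2-SVP, 98.0 kcal/mol at M06-2X/def2-TZVP and 97.5 kcal/mol at ωB97M-V/def2-TZVP. The blind forecast of 57.0 kcal/mol for the barrier in electronic energy above the minimum at the reactant end of the path at ωB97M-V/def2-TZVP//B3LYP-D3(BJ)/def2-SVP in the gas phase lies 40.5 kcal/mol under the calculated value.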